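Seeing `O1C2(OCC(C)(C1)C)C[C@]1(C[C@@H]([OH:5])[C@H](C)[C@@]1(C)C2)C.[n+:7]1([C:4](=O)C(C)C)ccc(N2CCCC2)cc1.C(C)(=O)[O-:9]>>C1OC2(C[C@]3(C)[C@@H](C)[C@H]([O:5][C:4](=O)C(C)C)C[C@@]3(C2)C)OCC1(C)C.O=C(C)[OH:9].c1[n:7]ccc(N2CCCC2)c1`, the forecaster thought of an activated acyl donor meeting a secondary ring alcohol, with the acetate as a general base. The drawing shows an acyl transfer from an acyl pyridinium ion to an alcohol, with a carboxylate taking the proton. The forecaster saw the drawings, the changing bonds, the method and the questions, but no number. Three things have to be known: how high the barrier is, how long C4-N7 is at the transition state, and how long O5-H5 is there.

How high should the barrier be? The forecaster pictured the reactants as a tight ion pair, with the acetate held close to the cation and to the hydroxyl group. It reasoned that part of this electrostatic hold must be given up at the transition state, at a moderate cost. The carbonyl should be very electrophilic. The isopropyl group beside C4 should hinder approach, and the methyl-bearing ring carbon beside the alcohol should hinder it too. The forecaster judged that the pyrrolidine ring would stabilise the pyridinium and make it a less eager acyl donor. The forecaster concluded with one figure for the barrier.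

What should the bond to the pyridine nitrogen look like? The forecaster expected C4-N7 to be noticeably stretched at the saddle point, though unbroken, with C4 pyramidalising and the carbonyl taking up electron density. And the proton? Alkoxide character on O5 was thought to be very unfavourable unless the proton moved with the attack. The forecaster reasoned that H5 would be nearly shared between O5 and O9, slightly closer to O5.

A neural network potential named OrbMol v2 provided the energies and structures. The potential was trained to match ωB97M-V with def2-TZVPD. A small network taught on like steps at the potential's target DFT level corrected the electronic energies. Counting starts at the minimum at the start of the path, with gas-phase electronic energy; at the start of the path the molecules form a single complex.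

What is the barrier? The calculation arrives at a barrier that comes to 8.4 kcal/mol. The blind guess of 13.0 kcal/mol for the barrier proved 4.6 kcal/mol too high. And what lies on the far side of it? The products come with a reaction energy of -18.1 kcal/mol from one end of the path to the other, with the products still together as one complex. The start is one located arrangement of the partners, in one conformer, which need not be the lowest.

Now the bond that breaks. How long is it? The reactants have C4-N7 measuring 1.46 Å in the path's first minimum, and the computed saddle point shows C4-N7 of length 1.53 Å in the transition state. The guess of 1.70 Å for C4-N7 lay 0.17 Å too long.

How much bond is there at that point? The bond orders are Wiberg values, by GFN2-xTB. The saddle point carries C4-N7 with a bond order of 0.83 in the transition state.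

What of the bond being made to the carbonyl carbon? The same structure shows O5-C4 with a bond order of 0.35. Its geometry has O5-C4 of length 1.94 Å at the saddle, and the ester product has O5-C4 measuring 1.36 Å at the product end of the path.

Where does the proton stand with respect to the acetate? The saddle point holds H5-O9 with a bond order of 0.45 in the transition state. Its geometry has H5-O9 measuring 1.18 Å at the saddle, and the product has an H5-O9 distance of 0.98 Å at the product end.

One bond remains, the one that the proton leaves. The saddle point carries O5-H5 with a bond order of 0.38. For its length, the reactants have O5-H5 measuring 1.00 Å at the reactant end, and the saddle point has O5-H5 at 1.24 Å at the saddle. The guess of 1.20 Å for O5-H5 ended up 0.04 Å too short. The guess that H5 would lie slightly closer to O5 did not hold, as this saddle has it slightly closer to O9. Electronic energies contain no zero-point energy, while a hydrogen moves in this step. At the end of this path the pyridine has left the carbon; a shallow tetrahedral adduct on the way is not ruled out at the reference level.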